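`COC(=O)c1ccc[c:3]([O:8]/[C:9](C)=[N:2]/C)c1`

On the left of the arrow, the ring carbon C3 carries O8, and O8 leads on to C9. C9 bears a methyl group and is doubly bonded to N2, which bears a second methyl group. The ester group sits on the ring, meta to C3. The step as drawn is `COC(=O)c1ccc[c:3]([O:8]/[C:9](C)=[N:2]/C)c1>>COC(=O)c1ccc[c:3]([N:2](C)[C:9](C)=[O:8])c1`. The step drawn here, read from left to right, is a Chapman rearrangement. The drawing asks for C3-N2 to form and C3-O8 to break, so the aryl ring moves from O8 to N2. In the same step O8-C9 rises to a double bond and C9-N2 drops to a single bond.

The forecaster pictured C3 bound to both O8 and N2 at the transition state. The forecaster reasoned that the ring would accept negative charge at C3 in a tightly constrained geometry, and that this should make the step costly. The forecaster expected the ester group to help with that charge, but it thought the meta position would leave only an inductive effect. The methyl group on N2 was thought to make that nitrogen a somewhat better nucleophile. The forecaster expected the exchange of a carbon-oxygen single bond and a carbon-nitrogen double bond for a carbon-nitrogen single bond and a strong carbon-oxygen double bond to release energy, and it reasoned that the aryl group would be comfortable on nitrogen.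

Unless something else is named, an energy here is an electronic energy at ωB97M-V/def2-TZVP on geometries from B3LYP-D3(BJ)/def2-SVP in the gas phase, and a barrier is counted from the reactant at its lowest located minimum. The climb to the saddle point comes out as a barrier of 40.4 kcal/mol in electronic energy above the reactant at its lowest located minimum at ωB97M-V/def2-TZVP//B3LYP-D3(BJ)/def2-SVP in the gas phase. The blind forecast of 37.0 kcal/mol for the barrier in electronic energy above the reactant at its lowest located minimum at ωB97M-V/def2-TZVP//B3LYP-D3(BJ)/def2-SVP in the gas phase was 3.4 kcal/mol too low.

That figure is one kind of energy among several for the same saddle point. With zero-point energy included, the count stands at a barrier of 38.8 kcal/mol in electronic energy with zero-point energy above the reactant at its lowest located minimum at ωB97M-V/def2-TZVP//B3LYP-D3(BJ)/def2-SVP in the gas phase. The enthalpy of activation is the enthalpy difference between the transition state and the reactant, and it carries thermal terms beside the zero-point energy. The calculation has a barrier of 38.7 kcal/mol in enthalpy above the reactant at its lowest located minimum at ωB97M-V/def2-TZVP//B3LYP-D3(BJ)/def2-SVP in the gas phase. Free energy brings a barrier of 39.5 kcal/mol in free energy (harmonic, 1 atm) above the reactant at its lowest located minimum at ωB97M-V/def2-TZVP//B3LYP-D3(BJ)/def2-SVP in the gas phase. The treatment of the low modes comes next, with a barrier of 39.1 kcal/mol in free energy (low modes after Grimme, 1 atm) above the reactant at its lowest located minimum at ωB97M-V/def2-TZVP//B3LYP-D3(BJ)/def2-SVP in the gas phase. The standard state is the final setting, with a barrier of 39.5 kcal/mol in free energy (harmonic, 1 M) above the reactant at its lowest located minimum at ωB97M-V/def2-TZVP//B3LYP-D3(BJ)/def2-SVP in the gas phase. Its low-mode partner is a barrier of 39.1 kcal/mol in free energy (low modes after Grimme, 1 M) above the reactant at its lowest located minimum at ωB97M-V/def2-TZVP//B3LYP-D3(BJ)/def2-SVP in the gas phase.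

The starting point is a separate question. Taken from the other zero that the path offers, the count is a barrier of 40.4 kcal/mol in electronic energy above the minimum at the reactant end of the path at ωB97M-V/def2-TZVP//B3LYP-D3(BJ)/def2-SVP in the gas phase.

Where the step leads is the remaining question. The step delivers a -19.3 kcal/mol reaction energy in electronic energy between the separate, relaxed molecules of the two sides at ωB97M-V/def2-TZVP//B3LYP-D3(BJ)/def2-SVP in the gas phase. The blind forecast of -17.0 kcal/mol for the reaction energy in electronic energy between the separate, relaxed molecules of the two sides at ωB97M-V/def2-TZVP//B3LYP-D3(BJ)/def2-SVP in the gas phase was 2.3 kcal/mol too high. The path has a -18.1 kcal/mol reaction energy in electronic energy between the minima at the two ends of the path at ωB97M-V/def2-TZVP//B3LYP-D3(BJ)/def2-SVP in the gas phase. The geometry level gives a -19.4 kcal/mol reaction energy in electronic energy between the minima at the two ends of the path at B3LYP-D3(BJ)/def2-SVP in the gas phase.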